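Take nothing on trust but the drawing. What sits on the reacting atoms? In `C[Si:6]Br`, Si6 carries one methyl group and one bromine atom. In `C[SiH:7](C)C`, Si7 carries three methyl groups and H7. The reaction as drawn is `C[Si:6]Br.C[SiH:7](C)C>>C[Si@@H:6](Br)[Si:7](C)(C)C`. The step drawn here, read from left to right, is an insertion of a silylene into the Si-H bond of a hydrosilane. The silylene in this step bears a bromine atom on its silicon. Read from the drawing, Si6-Si7 forms, Si6-H7 forms and Si7-H7 breaks.

The forecaster reasoned that the empty p orbital on Si6 would pull electron density from the Si7-H7 bond. That should give a bridged arrangement, with H7 leaning toward Si6 while still attached to Si7. The lone pair on Si6 would then swing toward Si7. As Si6-Si7 closed, H7 would slide onto Si6 and Si7-H7 would let go. The forecaster concluded that Si6-H7 would change before Si7-H7. The forecaster inferred that the path would run in two stages through one transition state. The forecaster argued that the lone pairs of the bromine would donate into the empty p orbital of Si6. Such donation should raise the barrier, while the hydridic Si7-H7 bond should keep the cost in check. The forecaster pictured a transition state with the Si6-H7 interaction advanced and Si6-Si7 beginning to form, and it judged that point central.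

For the numbers that come, energies are given in electronic energy at B3LYP-D3(BJ)/def2-SVP in the gas phase, unless something else is named, and a barrier is counted from the complex of the two partners. By bond order is meant the Wiberg bond order in the IAO basis.

Where does H7 stand between Si6 and Si7? 51% into the stretch of the path in which the bonds change, the electronic energy at B3LYP-D3(BJ)/def2-SVP in the gas phase stands at 12.2 kcal/mol above the complex of the two partners; Si6-Si7 is 2.48 Å long (bond order 0.51), Si6-H7 is 1.68 Å long (0.56), Si7-H7 is 1.70 Å long (0.38).

Where does the transition state lie? The transition state lies at 58% of the stretch of the path in which the bonds change. The blind forecast that the transition state would be central holds: judged by how far the bond changes have come at the transition state, 55% on average (under 40% early, over 60% late), the transition state is central; the per cent of the stretch says where it lies on the way, which is another measure.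

Is Si6-H7 or Si7-H7 further along at that point? Si6-H7 and Si7-H7 are about equally far along at the transition state.

How high is the climb to that transition state? In the calculation, the climb comes out as a barrier of 9.1 kcal/mol in electronic energy above the complex of the two partners at ωB97M-V/def2-TZVP//B3LYP-D3(BJ)/def2-SVP in the gas phase. Along the path itself, the same climb is a barrier of 12.6 kcal/mol in electronic energy above the complex of the two partners at B3LYP-D3(BJ)/def2-SVP in the gas phase. The blind forecast of 7.0 kcal/mol for the barrier in electronic energy above the complex of the two partners at B3LYP-D3(BJ)/def2-SVP in the gas phase came out 5.6 kcal/mol too low.

At what point does each of the three bonds reach its midpoint? Si6-Si7 is half changed at 52% of the stretch of the path in which the bonds change; Si6-H7 is half changed at 54% of that stretch; Si7-H7 is half changed at 56% of that stretch. Si6-Si7 is thus further along at the transition state than the forecaster pictured.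

And the sequence of Si6-H7 and Si7-H7? The blind forecast that Si6-H7 would change before Si7-H7 along the path stays open: the calculation does not settle it.

How many stages does the path run in? The forecast that the path would run in two stages does not hold: along the path the bonds change in one stage.

What remains of Si7-H7 beyond the transition state? 75% into the stretch of the path in which the bonds change, the electronic energy at B3LYP-D3(BJ)/def2-SVP in the gas phase stands at 9.7 kcal/mol above the complex of the two partners; Si6-Si7 is 2.38 Å long (bond order 0.76), Si6-H7 is 1.58 Å long (0.80), Si7-H7 is 2.08 Å long (0.13).

The point at 75% of that stretch is not the path's end: its energy stands 43.0 kcal/mol above the minimum at the product end of the path. The calculation gives a -33.3 kcal/mol reaction energy in electronic energy between the minima at the two ends of the path at B3LYP-D3(BJ)/def2-SVP in the gas phase.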